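The question is how high the barrier of the step `Br[C:7]([CH:5]=[CH2:4])=[CH2:2].CS[C:6]1=[CH:8]C(=O)C=CC1=O>>CS[C@@:6]12C(=O)C=CC(=O)[C@@H:8]1[CH2:4][CH:5]=[C:7](Br)[CH2:2]2` is, and what that number depends on.

On C7 of the open-chain partner sits a bromine atom; C7 is joined to the methylene end C2 and to C5, and C5 carries the methylene end C4. On C6 of the ring partner sits a methylthio group, C8 next to it carries a hydrogen, and each of the two has a carbonyl carbon as its other ring neighbour. Two bonds form, C4-C8 and C2-C6. In the product a new ring of six carbons holds C2, C7, C5, C4, C8 and C6. C5-C7 rises to a double bond. C4-C5 drops to a single bond, C7-C2 drops to a single bond, and C8-C6 drops to a single bond. The step drawn here, read from left to right, is a Diels-Alder reaction.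

One would expect the two carbonyl groups beside C6 and C8 to activate that double bond and keep the barrier down. The forecaster thought that the methylthio group would blunt that bond and that bringing C2 onto a carbon already carrying sulfur would add a cost. The forecaster judged that the bromine on C7 would do little to the barrier. The exchange of two pi bonds for two sigma bonds should release energy, but the forecaster reasoned that lost conjugation with both carbonyl groups and a new quaternary carbon at C6 would trim that gain.

Unless the sentence names something else, read every energy as electronic energy at ωB97M-V/def2-TZVP on geometries from B3LYP-D3(BJ)/def2-SVP in the gas phase and every barrier as measured from the separated molecules.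

For this saddle point the calculation finds a barrier that comes to 14.7 kcal/mol in electronic energy above the separated molecules at ωB97M-V/def2-TZVP//B3LYP-D3(BJ)/def2-SVP in the gas phase. The blind forecast of 18.0 kcal/mol for the barrier in electronic energy above the separated molecules at ωB97M-V/def2-TZVP//B3LYP-D3(BJ)/def2-SVP in the gas phase turned out 3.3 kcal/mol too high.

With zero-point energy included, the step has a barrier that comes to 16.1 kcal/mol in electronic energy with zero-point energy above the separated molecules at ωB97M-V/def2-TZVP//B3LYP-D3(BJ)/def2-SVP in the gas phase. Enthalpy comes next, with a barrier that comes to 15.5 kcal/mol in enthalpy above the separated molecules at ωB97M-V/def2-TZVP//B3LYP-D3(BJ)/def2-SVP in the gas phase.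

The free energy of activation is the difference in Gibbs free energy between the transition state and the starting point, and it is the quantity that enters the rate constant. The harmonic treatment yields a barrier that comes to 30.4 kcal/mol in free energy (harmonic, 1 atm) above the separated molecules at ωB97M-V/def2-TZVP//B3LYP-D3(BJ)/def2-SVP in the gas phase. Treating the low modes after Grimme yields a barrier that comes to 30.8 kcal/mol in free energy (low modes after Grimme, 1 atm) above the separated molecules at ωB97M-V/def2-TZVP//B3LYP-D3(BJ)/def2-SVP in the gas phase. A change of standard state brings a barrier that comes to 28.5 kcal/mol in free energy (harmonic, 1 M) above the separated molecules at ωB97M-V/def2-TZVP//B3LYP-D3(BJ)/def2-SVP in the gas phase. The same change with the low modes after Grimme brings a barrier that comes to 28.9 kcal/mol in free energy (low modes after Grimme, 1 M) above the separated molecules at ωB97M-V/def2-TZVP//B3LYP-D3(BJ)/def2-SVP in the gas phase.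

All of these count from the separated molecules. The reactant end of the path offers a second starting point, with a barrier that comes to 18.8 kcal/mol in electronic energy above the complex of the two partners at ωB97M-V/def2-TZVP//B3LYP-D3(BJ)/def2-SVP in the gas phase. From that same starting point, the low modes after Grimme give a barrier that comes to 21.1 kcal/mol in free energy (low modes after Grimme, 1 M) above the complex of the two partners at ωB97M-V/def2-TZVP//B3LYP-D3(BJ)/def2-SVP in the gas phase.

There remains the energy of the step as a whole. The step has a reaction energy of -31.5 kcal/mol in electronic energy between the minima at the two ends of the path at B3LYP-D3(BJ)/def2-SVP in the gas phase. It also has a reaction energy of -36.2 kcal/mol in electronic energy between the minima at the two ends of the path at ωB97M-V/def2-TZVP//B3LYP-D3(BJ)/def2-SVP in the gas phase. The two sides have a reaction energy of -45.5 kcal/mol in electronic energy between the separate, relaxed molecules of the two sides at ωB97M-V/def2-TZVP//B3LYP-D3(BJ)/def2-SVP in the gas phase. The blind forecast of -29.0 kcal/mol for the reaction energy in electronic energy between the separate, relaxed molecules of the two sides at ωB97M-V/def2-TZVP//B3LYP-D3(BJ)/def2-SVP in the gas phase turned out 16.5 kcal/mol too high.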